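The question is how high the barrier of the step `C[O:5][C:4]#N.C/[CH:3]=[C:9](/C)N>>C[O:5][C@H:3](C)[C@:9](C)(N)[C:4]#N` lies, how long the changing bonds are at the transition state, and how far each bond has come there.

At first sight the forecaster pictured one four-centre event in which O5-C4 would add across the double bond between C3 and C9. The drawn structures fix the bookkeeping. Two bonds form, C4-C9 and O5-C3, while O5-C4 breaks and the double bond C9-C3 drops to a single bond. The cyano group moves to C9 and the methoxy group moves to C3.

The forecaster reasoned that the amino group on C9 would make C3 the electron-rich end of the double bond and C9 the electron-poor end. It argued that the electrophilic carbon C4 would be sent to C9, the mismatched end, and that the weakly nucleophilic O5 would be sent to C3. The forecaster judged that the step would have no good zwitterionic escape and would have to pass through a tight and mismatched four-centre arrangement. The forecaster thought that this mismatch would add to the barrier of such an addition. For the geometry, the forecaster assumed that O5-C4 would start short and would be stretched at the saddle point but still unsevered. It expected O5-C3 to sit at a typical distance for a partially formed carbon-oxygen bond. It concluded that making and breaking would have progressed evenly and that the transition state would be central.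

Now the calculation. Here partner A is `C[O:5][C:4]#N`, which bears C4 and O5, and partner B is `C/[CH:3]=[C:9](/C)N`, which bears C3 and C9. The ring at the transition state holds four atoms: C3, C9, C4 and O5.

Take the bond that breaks. Partner A enters with O5-C4 at 1.28 Å at the reactant end of the path, and the saddle point has O5-C4 at 1.50 Å at the transition state. The forecast of 1.75 Å for O5-C4 came out 0.25 Å too long.

The new carbon-oxygen bond comes next. The optimised structure has O5-C3 at 1.97 Å, on the way to O5-C3 at 1.41 Å at the product end of the path. The blind forecast of 2.02 Å for O5-C3 at the transition state came out 0.05 Å too long, which counts as a hit.

The new carbon-carbon bond, in the same structure, stands at C4-C9 at 1.62 Å, on the way to C4-C9 at 1.49 Å at the product end of the path.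

To see how far each bond has come, lengths give way to bond orders, and by bond order is meant the Wiberg bond order in the IAO basis, by charge the IAO charge, at B3LYP-D3(BJ)/def2-SVP. The saddle point carries a C4-C9 bond order of 0.75 at the transition state, an O5-C3 bond order of 0.40 and an O5-C4 bond order of 0.73. The double bond of partner B stands at a C9-C3 bond order of 1.10. Measured against the two ends of the path, C4-C9 has covered 76% of the way to its product bond order. In the same terms, O5-C3 has covered 42% of the way to its product bond order, and O5-C4 has covered 40% of the way to its product bond order. Making and breaking have thus progressed less evenly than the forecaster expected, with C4-C9 ahead of the other two bonds. The three forming and breaking bonds have made 52% of their change in bond order on average, and the blind forecast that the transition state would be central holds: this is a central transition state.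

What of the course of the step? The path runs in one stage. As for the sequence, along the path C4-C9 changes before O5-C3, and along the path O5-C3 and O5-C4 change together.

The frontier orbitals of the two molecules are the next thing to look at. Partner B has the HOMO of partner B at -5.2 eV at B3LYP-D3(BJ)/def2-SVP, and partner A has the LUMO of partner A at 0.8 eV at B3LYP-D3(BJ)/def2-SVP. Of the two possible pairings, the gap from the HOMO of partner A to the LUMO of partner B at B3LYP-D3(BJ)/def2-SVP, 9.3 eV, is larger than the gap from the HOMO of partner B to the LUMO of partner A at B3LYP-D3(BJ)/def2-SVP, 6.1 eV.

That leaves the energies. Barriers are counted from the complex of the two partners; unless something else is named they are given in electronic energy, in the gas phase, at ωB97M-V/def2-TZVP//B3LYP-D3(BJ)/def2-SVP. The step as a whole comes with a -19.7 kcal/mol reaction energy in electronic energy between the minima at the two ends of the path at ωB97M-V/def2-TZVP//B3LYP-D3(BJ)/def2-SVP in the gas phase.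

Turning to what the two partners pay at the saddle point, the electronic distortion energy of partner B at B3LYP-D3(BJ)/def2-SVP in the gas phase, 28.6 kcal/mol, is smaller than that of partner A, 44.0 kcal/mol. The 44.0 kcal/mol of electronic energy to distort partner A, the 28.6 kcal/mol of electronic energy to distort partner B and the electronic interaction energy of -28.4 kcal/mol between them add up to the barrier of 44.2 kcal/mol in electronic energy above the separated molecules at B3LYP-D3(BJ)/def2-SVP in the gas phase. From the other starting point, the calculation has a barrier of 53.5 kcal/mol in electronic energy above the complex of the two partners at B3LYP-D3(BJ)/def2-SVP in the gas phase. One caution: in a basis of this size each partner borrows the other's basis functions once the two are close, which lowers the complex and the transition state by a few kcal/mol against the separated molecules (basis-set superposition).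

Finally, the height of the saddle point above the complex. Next comes a barrier of 59.7 kcal/mol in electronic energy above the complex of the two partners at M06-2X/def2-TZVP//B3LYP-D3(BJ)/def2-SVP in the gas phase. The final value is a barrier of 56.3 kcal/mol in electronic energy above the complex of the two partners at ωB97M-V/def2-TZVP//B3LYP-D3(BJ)/def2-SVP in the gas phase. The blind forecast of 45.0 kcal/mol for the barrier in electronic energy above the complex of the two partners at ωB97M-V/def2-TZVP//B3LYP-D3(BJ)/def2-SVP in the gas phase came out 11.3 kcal/mol too low.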